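`CC(=O)c1ccc([C:2](=O)[O:4]/[CH:9]=[CH:3]\[C:7](C)=[O:1])cc1>>CC(=O)c1ccc([C:2](=O)[O:1]/[C:7](C)=[CH:3]\[CH:9]=[O:4])cc1`

`C[C:7](=[O:1])/[CH:3]=[CH:9]\[O:4][C:2](=O)C1CC1>>C/[C:7]([O:1][C:2](=O)C1CC1)=[CH:3]/[CH:9]=[O:4]`

The two reactions shown share their class: either one, taken from left to right as drawn, is a 1,5-shift of an acyl group between the two oxygens of an enol ester of a 1,3-dicarbonyl compound.

The 4-acetylphenyl member and the cyclopropyl member share one labelled chain, O1, C7, C3, C9 and O4, with a methyl group on C7 and a hydrogen on each of C3 and C9, and both carry an acyl group whose carbonyl carbon is C2. On the left-hand side of each reaction, the acyl group stands on O4, at the C9 end of the chain, and O1 is the ketone oxygen on C7. On the right-hand side, the acyl group stands on O1, at the C7 end of the chain, and O4 is the aldehyde oxygen on C9. The right-hand side has the new bond O1-C2, and O4-C2 is lost. Within the chain, O1-C7 and C3-C9 each drop to a single bond, while C7-C3 and C9-O4 each rise to a double bond. All of this is common to both members. The one group that is changed is the substituent on C2. The 4-acetylphenyl group is a benzene ring with an acetyl group opposite its point of attachment, and the cyclopropyl group is a three-membered carbon ring. On both sides of each reaction, this group sits directly on C2, an atom whose bonds change, and the acetyl group of the 4-acetylphenyl member lies further off, across the benzene ring.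

Lower means more negative or less positive, and a lower member is named only where the two differ by more than 1.0 kcal/mol; only the kind of energy changes; level and medium stay B3LYP-D3(BJ)/def2-SVP and the gas phase; right-hand side less left-hand side, taken between the reactant and the product, each at its lowest located minimum: that is either member's reaction energy; neither kind of energy has structures of its own: structures and harmonic frequencies are those of B3LYP-D3(BJ)/def2-SVP; the conditions behind a free energy are an ideal gas at 1 atm for each molecule, and 298.15 K.

The reaction energies in electronic energy are 3.5 kcal/mol (the 4-acetylphenyl member) and 2.9 kcal/mol (the cyclopropyl member): a difference of 0.6 kcal/mol, too close to call.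

In free energy the reaction energy of the 4-acetylphenyl member is 3.5 kcal/mol and that of the cyclopropyl member 2.4 kcal/mol; the cyclopropyl member's reaction energy is the lower of the two, by 1.1 kcal/mol.

Run the cyclopropyl member's reaction forwards and the 4-acetylphenyl member's backwards, on paper: the energy of that exchange is the cyclopropyl member's reaction energy less the 4-acetylphenyl member's.

On going from electronic energy to free energy the reaction energy of the 4-acetylphenyl member shifts by 0.0 kcal/mol, the one of the cyclopropyl member by -0.5 kcal/mol; the difference between the two changes by 0.5 kcal/mol, from -0.6 kcal/mol to -1.1 kcal/mol.

For 294 pairs from 224 reactions of the class, the median sizes are 0.4 kcal/mol for the shift of a reaction energy and 0.4 kcal/mol for the change of a difference; in eight pairs out of ten the change stays at 0.8 kcal/mol or less; ranking is possible in electronic energy for 76 pairs: in free energy the ranking comes out the same in 54, opposite in none, too close to call in 22; this pair was itself counted.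

In the case of one more pair from this class, carry the difference in electronic energy over unchanged; eight times out of ten the difference in free energy lies within 0.8 kcal/mol of that; in 54 of the 76 ranked pairs the lower member stays the same; single reaction energies are shifted no more than differences in this class: 0.4 kcal/mol against 0.4 kcal/mol in the median; agreement between the two settings is counted; the accuracy of the harmonic treatment is a separate matter.

Carried over unchanged, this pair's difference would be off by 0.5 kcal/mol, within the 0.8 kcal/mol allowed; in electronic energy no lower member can be named, while in free energy the cyclopropyl member lies lower.

How often such an estimate holds was counted on some computed cases of the class; for further cases it may hold less often.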